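Let us put the step on the board and read it slowly. Here it is as drawn: `COC[C@@:4]1([Se@@:8](C)=[O:9])CCCC[CH2:7]1>>COC[C:4]1=[CH:7]CCCC1.C[Se:8][OH:9]`.

On the left we have a six-membered ring of carbon atoms. C4 is one ring atom and carries no hydrogen: its two substituents outside the ring are a methoxymethyl group and the selenium atom Se8. Se8 in turn holds a methyl group and is drawn with a double bond to the oxygen atom O9. Next to C4 in the ring stands C7, a methylene carbon, and one of its two hydrogens is named H7. The other four ring atoms carry no label.

As drawn, from left to right, this step is a selenoxide syn elimination.

Now we compare the two sides. On the right the ring is still six-membered, the methoxymethyl group is still on C4, and C4 and C7 are joined by a double bond. The selenium fragment has left the ring: it appears as `C[Se:8][OH:9]`, with the methyl group still on Se8, O9 singly bonded to Se8, and the former H7 now on O9.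

We can write down the changes from this. H7-O9 forms. H7-C7 breaks, and C4-Se8 breaks. C7-C4 rises to a double bond. The drawing leaves open where along the path the energy peaks, how high that peak stands, and how far the bonds have come there.

Before any number goes on the board, unless the sentence names something else, read every energy as electronic energy at B3LYP-D3(BJ)/def2-SVP in the gas phase and every barrier as measured from the minimum at the reactant end of the path. The charges are IAO charges and the bond orders are of Wiberg's kind, in the IAO basis.

How long are H7-O9, H7-C7 and C4-Se8 on the way up, and where does the energy stand? 27% into the stretch of the path in which the bonds change, the electronic energy at B3LYP-D3(BJ)/def2-SVP in the gas phase stands at 10.1 kcal/mol above the minimum at the reactant end of the path; H7-O9 is 1.76 Å long (bond order 0.10), H7-C7 is 1.12 Å long (0.82), C4-Se8 is 2.39 Å long (0.62).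

Where does the transition state lie? The transition state lies at 54% of the stretch of the path in which the bonds change.

How high is it? The calculation has a barrier that comes to 16.2 kcal/mol in electronic energy above the minimum at the reactant end of the path at B3LYP-D3(BJ)/def2-SVP in the gas phase. Beside it stands a barrier that comes to 23.9 kcal/mol in electronic energy above the minimum at the reactant end of the path at ωB97M-V/def2-TZVP//B3LYP-D3(BJ)/def2-SVP in the gas phase.

Is this transition state early, central or late? Early or late is judged here by the bond orders: on average the three forming and breaking bonds have come 44% of their way at the transition state (early under 40%, late over 60%), which makes it central; the place on the way, in per cent of the stretch, is a second measure. Along the path the bonds change in one stage.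

Past the transition state, how long are H7-O9, H7-C7 and C4-Se8, and where does the energy stand? 95% into the stretch of the path in which the bonds change, the electronic energy at B3LYP-D3(BJ)/def2-SVP in the gas phase stands at 1.1 kcal/mol below the minimum at the reactant end of the path; H7-O9 is 0.98 Å long (bond order 0.79), H7-C7 is 1.84 Å long (0.07), C4-Se8 is 2.79 Å long (0.08).

At 95% of that stretch the path is not yet at its end: the energy there lies 14.9 kcal/mol above the minimum at the product end of the path. The step comes with a reaction energy of -16.0 kcal/mol in electronic energy between the minima at the two ends of the path at B3LYP-D3(BJ)/def2-SVP in the gas phase.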